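Which bonds have to be made and broken in `CCO[C:6](/[CH:9]=[N:7]/C)=[N+:3]=[N-:1]>>CCO[c:6]1[cH:9][n:7](C)[n:1][n:3]1`, and what stands on each side of the arrow?

As drawn, from left to right, this step is a ring closure of an alpha-diazoimine to a 1,2,3-triazole.

The one bond to be made is N7-N1, and the drawing marks no bond as broken. The reactant is an open chain: C6 carries the ethoxy oxygen, the diazo unit of N3 and N1, and C9, which bears one hydrogen and is double-bonded to N7. N7 bears a methyl group, and N1 is the terminal nitrogen, with a formal minus charge against the formal plus on N3. The product is a five-membered ring of C6, C9, N7, N1 and N3, closed by the new bond N7-N1, with no formal charges. N7 is now bonded to C9, N1 and its methyl carbon. In the ring drawn with alternating bonds, C9-C6 rises to a double bond, and N7-C9 and C6-N3 each drop to a single bond.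

Each reaction energy is taken between the reactant and the product, each at its lowest located minimum; the energies are electronic, in the gas phase; one set of geometries, optimised at B3LYP-D3(BJ)/def2-SVP, serves both levels. At B3LYP-D3(BJ)/def2-SVP this step's reaction energy is -32.2 kcal/mol; at ωB97M-V/def2-TZVP it is -35.9 kcal/mol, a shift of -3.7 kcal/mol. Within the class, over 92 counted steps, the shift has a median of -4.5 kcal/mol, eight of ten from -5.7 kcal/mol to -3.9 kcal/mol; among those counted, this step lies over that span. With a further step of this class in hand, the class's rule gives its reaction energy at ωB97M-V/def2-TZVP as the one at B3LYP-D3(BJ)/def2-SVP less 4.5 kcal/mol, usually to within 1.2 kcal/mol, that span's farthest reach from its median; it is the shift's spread that the margin measures: how near either level comes to the true value is another matter. This step by the rule: -32.2 kcal/mol less 4.5 kcal/mol comes to -36.7 kcal/mol; the calculation at ωB97M-V/def2-TZVP has -35.9 kcal/mol, a gap of 0.8 kcal/mol, inside the margin; since the margin is the span's longer side, a step beyond the end nearer the median can still lie inside it.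

How often such an estimate holds was counted on some computed cases of the class; for further cases it may hold less often.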